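`C[C:4](C)=[CH:7][N+](=O)[O-].Clc1ccc([C:8](=[O:6])[O:1][OH:10])cc1>>C[C:4]1(C)[C@H:7]([N+](=O)[O-])[O:10]1.Clc1ccc([C:8]([OH:6])=[O:1])cc1`

`C[C:4](C)=[CH:7][N+](=O)[O-].Fc1c(F)c(F)c([C:8](=[O:6])[O:1][OH:10])c(F)c1F>>C[C:4]1(C)[C@@H:7]([N+](=O)[O-])[O:10]1.Fc1c(F)c(F)c([C:8]([OH:6])=[O:1])c(F)c1F`

Each of the two reactions drawn here, read from left to right, is an epoxidation of an alkene by a peracid (the Prilezhaev reaction).

The 4-chlorophenyl member and the pentafluorophenyl member differ at one place: the aryl group on C8. In the 4-chlorophenyl member that ring has one chlorine, para to the ring carbon bonded to C8; in the pentafluorophenyl member, fluorine stands on all five remaining ring carbons. The alkene partner is the same molecule in both, a nitroalkene: two methyl groups on C4, a nitro group and one hydrogen on C7, and a double bond between C4 and C7. The other partner is the peracid. C8 carries O6 as its carbonyl oxygen and O1 as the link to the peroxide, O1 is bonded to O10, and O10 carries H10.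

Bond changes, same for both: O10 is the oxygen handed over. C4-O10 and C7-O10 form, closing an epoxide on C4, C7 and O10, and C4-C7 drops to a single bond. O10-O1 breaks, O10-H10 breaks and H10-O6 forms. O1-C8 rises to a double bond and C8-O6 drops to a single bond, so the two oxygens on C8 trade roles.

The aryl group is bonded to C8, an atom that keeps its three neighbours, and C8 is bonded in turn to O1 and O6, each of which loses or gains a bond. The halogens lie further off, out on the ring. Products in each member: the epoxide, with both methyl groups on C4 and the nitro group on C7, and the carboxylic acid with the member's aryl group on C8.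

The numbers compared are electronic energies in the gas phase; which barrier is the lower is said only for gaps over 1.0 kcal/mol; a barrier means, for both members, the height above the separated molecules; each structure is the one optimised at B3LYP-D3(BJ)/def2-SVP, whatever the level of its energy.

The barriers at B3LYP-D3(BJ)/def2-SVP are 14.7 kcal/mol for the 4-chlorophenyl member and 13.1 kcal/mol for the pentafluorophenyl member: the pentafluorophenyl member has the lower barrier, by 1.6 kcal/mol.

At B3LYP-D3(BJ)/def2-TZVP the barrier is 17.0 kcal/mol for the 4-chlorophenyl member and 15.5 kcal/mol for the pentafluorophenyl member: the two lie 1.5 kcal/mol apart, and the pentafluorophenyl member has the lower barrier.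

From B3LYP-D3(BJ)/def2-SVP to B3LYP-D3(BJ)/def2-TZVP the 4-chlorophenyl member's barrier moves by +2.3 kcal/mol and the pentafluorophenyl member's by +2.4 kcal/mol: the gap (the pentafluorophenyl member's barrier less the 4-chlorophenyl member's) goes from -1.6 kcal/mol to -1.5 kcal/mol and so moves by 0.1 kcal/mol.

Across 551 counted pairs of 404 reactions in this class, a gap moves by 0.5 kcal/mol in the median where a barrier moves by 1.8 kcal/mol (sizes alone), and by 1.0 kcal/mol or less in eight pairs of ten; counted over the 390 pairs whose gap is called at B3LYP-D3(BJ)/def2-SVP: the same order at B3LYP-D3(BJ)/def2-TZVP in 355, the other order in none, too close to call in 35; this pair is among those counted.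

Turning to a further pair of the class, the gap at B3LYP-D3(BJ)/def2-TZVP is estimated as the gap at B3LYP-D3(BJ)/def2-SVP, plus or minus 1.0 kcal/mol in eight cases of ten; a barrier by itself moves by 1.8 kcal/mol in the median, at least twice as far as a gap (0.5 kcal/mol); these numbers leave aside how near either level comes to the truth.

The gap of this pair moves by 0.1 kcal/mol, which lies within the 1.0 kcal/mol that covers eight cases of ten; the order of the two holds, with the pentafluorophenyl member the lower at B3LYP-D3(BJ)/def2-SVP as at B3LYP-D3(BJ)/def2-TZVP.

How often such an estimate holds was counted on some computed cases of the class; for further cases it may hold less often.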